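Bonds to settle in `[CH:4]1=[CH:5][O:7][CH2:8]1>>[CH:4]([CH:5]=[O:7])=[CH2:8]`: O7-C8 is the one that has to break, and no pair of atoms that starts apart ends up joined. The reactant is a neutral four-membered ring of three carbons and one oxygen, with one double bond in the ring. Going round it once: C4 and C5 carry the double bond and one hydrogen each, O7 links C5 and C8, and C8 is a methylene carbon joined back to C4. Only hydrogens sit on the ring carbons, with no substituent to keep track of. Note to self on the changes: O7-C8 breaks and the ring opens into a chain, C5-O7 rises to a double bond, C4-C8 rises to a double bond, and C5-C4 drops to a single bond. C5 ends up an aldehyde carbon still bearing its hydrogen, and C8 is a methylene end of the new carbon-carbon double bond.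

The numbers of 58 reactions of our own computing, each, as drawn, a four-electron ring opening of a 2H-oxete, stand together on a card (a summary in numbers, counted over reactions of one class) of this reaction's class; these reactions all start from 2H-oxete, 3-methyl-2H-oxete, or a 2,2-dimethyl-2H-oxete with a group at position 3. Energies are electronic energies at ωB97M-V/def2-TZVP//B3LYP-D3(BJ)/def2-SVP in the gas phase; a barrier counts from the minimum at the reactant end of the path. Eight of ten barriers of the card lie between 25.6 kcal/mol and 30.1 kcal/mol; the median is 27.9 kcal/mol. As an estimate for a member left out, the median of the others has a mean absolute error of 1.4 kcal/mol; for 76% of the members it lies within two kcal/mol. This reaction's own estimate, made without it, is 27.9 kcal/mol. This reaction's own calculation finds a barrier of 28.9 kcal/mol. Of the card's barriers eight in ten fill a range, and this one lies inside it. The estimate stands 1.0 kcal/mol too low, which is smaller than the 1.4 kcal/mol that the card errs by on the mean. At the saddle point, O7-C8 measures 2.06 Å to 2.12 Å in eight of ten of the card's reactions, 2.09 Å by the card's estimate and 1.96 Å in the calculation.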